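What is the barrier of the step `CO[C:8](=[O:6])[CH-:3][N+:4]#[C:2]c1ccc(Cl)cc1>>CO[c:8]1[o:6][c:2](-c2ccc(Cl)cc2)[n:4][cH:3]1`, and which numbers can stand under that name?

C2-O6 has to be made, and no atom pair has to come apart. C8-O6 drops to a single bond, C2-N4 drops to a double bond, and C3-C8 rises to a double bond. As drawn, from left to right, this step is a ring closure of a C-acyl nitrile ylide to an oxazole. The reactant carries a formal negative charge on C3 and a formal positive charge on N4. O6 is the carbonyl oxygen of the ester group on C3, and C2 is the carbon that bears the chlorophenyl group, so the closure joins the two ends of an open chain. The product `CO[c:8]1[cH:3][n:4][c:2](-c2ccc(Cl)cc2)[o:6]1` holds a five-membered ring. That ring contains C2, N4, C3, C8 and O6, with the methoxy group on C8.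

How high does the saddle point stand above the reactant? And how far does that figure move with the kind of energy, with the method and with the surroundings?

What follows is electronic energy at ωB97M-V/def2-TZVP on geometries from B3LYP-D3(BJ)/def2-SVP in the gas phase, with each barrier counted from the reactant at its lowest located minimum, wherever nothing else is named. The step has a barrier that comes to 5.0 kcal/mol above the reactant at its lowest located minimum, in electronic energy at ωB97M-V/def2-TZVP//B3LYP-D3(BJ)/def2-SVP in the gas phase.

The bare electronic energy is the start of the ladder. With zero-point energy the step shows a barrier that comes to 4.9 kcal/mol above the reactant at its lowest located minimum, in electronic energy with zero-point energy at ωB97M-V/def2-TZVP//B3LYP-D3(BJ)/def2-SVP in the gas phase. At B3LYP-D3(BJ)/def2-SVP in the gas phase, electronic energy with zero-point energy in place of electronic energy moves the barrier, counted from the reactant at its lowest located minimum, by 0.1 kcal/mol: the two values count as about the same. Enthalpy is the next rung, with a barrier that comes to 4.2 kcal/mol above the reactant at its lowest located minimum, in enthalpy at ωB97M-V/def2-TZVP//B3LYP-D3(BJ)/def2-SVP in the gas phase. Free energy comes next, and its harmonic treatment gives a barrier that comes to 6.6 kcal/mol above the reactant at its lowest located minimum, in free energy (harmonic, 1 atm) at ωB97M-V/def2-TZVP//B3LYP-D3(BJ)/def2-SVP in the gas phase. At B3LYP-D3(BJ)/def2-SVP in the gas phase, free energy (harmonic, 1 atm) in place of electronic energy raises the barrier, counted from the reactant at its lowest located minimum, by 1.6 kcal/mol. The treatment of the low modes is the next choice, and it gives a barrier that comes to 5.9 kcal/mol above the reactant at its lowest located minimum, in free energy (low modes after Grimme, 1 atm) at ωB97M-V/def2-TZVP//B3LYP-D3(BJ)/def2-SVP in the gas phase. The standard state of a free energy is the reference concentration or pressure assigned to each species when that free energy is quoted. The harmonic treatment, with the standard state changed, gives a barrier that comes to 6.6 kcal/mol above the reactant at its lowest located minimum, in free energy (harmonic, 1 M) at ωB97M-V/def2-TZVP//B3LYP-D3(BJ)/def2-SVP in the gas phase. The low-mode treatment, with the same change, gives a barrier that comes to 5.9 kcal/mol above the reactant at its lowest located minimum, in free energy (low modes after Grimme, 1 M) at ωB97M-V/def2-TZVP//B3LYP-D3(BJ)/def2-SVP in the gas phase.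

Now the method. On the geometries optimised at B3LYP-D3(BJ)/def2-SVP, the saddle point's and those of the minima on both sides, the barrier in electronic energy above the reactant at its lowest located minimum in the gas phase comes to 5.8 kcal/mol at B3LYP-D3(BJ)/def2-SVP, 4.6 kcal/mol at B3LYP-D3(BJ)/6-31G(d), 6.2 kcal/mol at PBE0-D3(BJ)/def2-TZVP, 6.1 kcal/mol at ωB97X-D/def2-SVP and 5.0 kcal/mol at ωB97M-V/def2-TZVP. Step by step, from B3LYP-D3(BJ)/def2-SVP to B3LYP-D3(BJ)/6-31G(d)//B3LYP-D3(BJ)/def2-SVP the barrier, counted from the reactant at its lowest located minimum, falls by 1.2 kcal/mol; both barriers are in electronic energy in the gas phase. The hybrid with the triple-zeta basis comes next: from B3LYP-D3(BJ)/def2-SVP to PBE0-D3(BJ)/def2-TZVP//B3LYP-D3(BJ)/def2-SVP the barrier, counted from the reactant at its lowest located minimum, moves by 0.4 kcal/mol: the two values count as about the same; both barriers are in electronic energy in the gas phase. The range-separated functional remains: from B3LYP-D3(BJ)/def2-SVP to ωB97X-D/def2-SVP//B3LYP-D3(BJ)/def2-SVP the barrier, counted from the reactant at its lowest located minimum, moves by 0.3 kcal/mol: the two values count as about the same; both barriers are in electronic energy in the gas phase.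

The surroundings are the last question. At B3LYP-D3(BJ)/def2-SVP, in electronic energy, a conductor-like polarizable continuum model of acetonitrile in place of the gas phase raises the barrier, counted from the reactant at its lowest located minimum, by 2.6 kcal/mol. At B3LYP-D3(BJ)/def2-SVP, in electronic energy, the SMD (solvation model based on density) continuum model of acetonitrile in place of the gas phase raises the barrier, counted from the reactant at its lowest located minimum, by 2.6 kcal/mol. Then comes the second solvent. At B3LYP-D3(BJ)/def2-SVP, in electronic energy, a conductor-like polarizable continuum model of toluene in place of the gas phase raises the barrier, counted from the reactant at its lowest located minimum, by 1.4 kcal/mol. At B3LYP-D3(BJ)/def2-SVP, in electronic energy, the SMD (solvation model based on density) continuum model of toluene in place of the gas phase raises the barrier, counted from the reactant at its lowest located minimum, by 1.8 kcal/mol.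

Where does the step lead? The closure ends with a reaction energy that comes to -31.1 kcal/mol between the minima at the two ends of the path, in electronic energy at ωB97M-V/def2-TZVP//B3LYP-D3(BJ)/def2-SVP in the gas phase. The path shows a reaction energy that comes to -24.0 kcal/mol between the minima at the two ends of the path, in electronic energy at B3LYP-D3(BJ)/def2-SVP in the gas phase.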